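A: Here is the step: `CC(=O)O[C:7](/[CH:11]=[CH:2]\[CH:4]=[CH:8]/[CH:6]=[CH2:5])=[CH2:3]>>CC(=O)O/[C:7]1=[CH:11]/[CH:2]=[CH:4]\[CH:8]=[CH:6]/[CH2:5][CH2:3]1`. C3 and C5 are the two methylene ends of the chain. C3 is bonded to C7, and C7 also carries the acetate group through its oxygen. C5 is bonded to C6, which carries one hydrogen besides its link to C8.

B: What has to change between the two drawings?

A: C5-C3 forms, and a ring closes. C7-C3 drops to a single bond, and C11-C7 rises to a double bond. C2-C11 drops to a single bond, and C4-C2 rises to a double bond. C8-C4 drops to a single bond, C6-C8 rises to a double bond, and C5-C6 drops to a single bond. The product `CC(=O)O/C1=C/C=C\C=C/CC1` holds an eight-membered ring.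

B: What sort of step is this, and what should a reader know about its starting point?

A: As drawn, from left to right, this step is an 8 pi electrocyclic ring closure of an octatetraene. The barrier is counted from the lowest conformer of the tetraene; the reactant end of the computed path is a coiled form of the chain that lies above that conformer, so a height counted from that end is smaller and is not the barrier of the reaction.

B: How high is the climb, then? And how far does one saddle point's number move with the kind of energy and with the method?

A: Let us fix the ground. The setting, unless another is named: electronic energy, ωB97M-V/def2-TZVP//B3LYP-D3(BJ)/def2-SVP, the gas phase, with a barrier measured from the reactant at its lowest located minimum. The calculation places the saddle point at a 13.0 kcal/mol barrier above the reactant at its lowest located minimum, in electronic energy at ωB97M-V/def2-TZVP//B3LYP-D3(BJ)/def2-SVP in the gas phase.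

B: What is the first correction?

A: The next rung of the ladder is a 13.5 kcal/mol barrier above the reactant at its lowest located minimum, in electronic energy with zero-point energy at ωB97M-V/def2-TZVP//B3LYP-D3(BJ)/def2-SVP in the gas phase.

B: And enthalpy?

A: Here the computed climb comes out as a 12.5 kcal/mol barrier above the reactant at its lowest located minimum, in enthalpy at ωB97M-V/def2-TZVP//B3LYP-D3(BJ)/def2-SVP in the gas phase.

B: What exactly is the free energy of activation?

A: It is the gap between the saddle point and the reactant with heat and entropy both counted, at a stated temperature and standard state. The vibrations in their plain form lead to a 15.4 kcal/mol barrier above the reactant at its lowest located minimum, in free energy (harmonic, 1 atm) at ωB97M-V/def2-TZVP//B3LYP-D3(BJ)/def2-SVP in the gas phase.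

B: What about the soft vibrations, treated apart?

A: That treatment yields a 14.8 kcal/mol barrier above the reactant at its lowest located minimum, in free energy (low modes after Grimme, 1 atm) at ωB97M-V/def2-TZVP//B3LYP-D3(BJ)/def2-SVP in the gas phase.

B: And the other standard state?

A: For the plain vibrations we have a 15.4 kcal/mol barrier above the reactant at its lowest located minimum, in free energy (harmonic, 1 M) at ωB97M-V/def2-TZVP//B3LYP-D3(BJ)/def2-SVP in the gas phase. Beside it stands a 14.8 kcal/mol barrier above the reactant at its lowest located minimum, in free energy (low modes after Grimme, 1 M) at ωB97M-V/def2-TZVP//B3LYP-D3(BJ)/def2-SVP in the gas phase.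

B: Now keep the geometries and change the method. What comes out?

A: One set of structures, the saddle point and the minima on both sides as optimised at B3LYP-D3(BJ)/def2-SVP, gives a barrier in electronic energy above the reactant at its lowest located minimum in the gas phase of 8.8 kcal/mol at B3LYP-D3(BJ)/def2-SVP, 7.9 kcal/mol at PBE0-D3(BJ)/def2-SVP, 9.1 kcal/mol at PBE0-D3(BJ)/def2-TZVP, 10.8 kcal/mol at ωB97X-D/def2-SVP and 13.0 kcal/mol at ωB97M-V/def2-TZVP.

B: Take each one against the method that built the geometries.

A: With B3LYP-D3(BJ)/def2-SVP as the reference, PBE0-D3(BJ)/def2-SVP//B3LYP-D3(BJ)/def2-SVP moves the barrier, counted from the reactant at its lowest located minimum, by no more than 0.9 kcal/mol, in electronic energy in the gas phase: the two values count as about the same. With B3LYP-D3(BJ)/def2-SVP as the reference, PBE0-D3(BJ)/def2-TZVP//B3LYP-D3(BJ)/def2-SVP moves the barrier, counted from the reactant at its lowest located minimum, by no more than 0.3 kcal/mol, in electronic energy in the gas phase: the two values count as about the same. With B3LYP-D3(BJ)/def2-SVP as the reference, ωB97X-D/def2-SVP//B3LYP-D3(BJ)/def2-SVP gives a barrier, counted from the reactant at its lowest located minimum, that is 2.0 kcal/mol higher, in electronic energy in the gas phase.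

B: Where does the step lead?

A: The step has a -22.0 kcal/mol reaction energy between the minima at the two ends of the path, in electronic energy at B3LYP-D3(BJ)/def2-SVP in the gas phase. It also has a -24.1 kcal/mol reaction energy between the minima at the two ends of the path, in electronic energy at ωB97M-V/def2-TZVP//B3LYP-D3(BJ)/def2-SVP in the gas phase.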